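`CC(=O)[N-:9]/[N+:1](C)=[N:4]/C.C1[CH:3]=[CH:5]1>>CC(=O)[N:9]1[N:1](C)[N:4](C)[C@@H:3]2C[C@H:5]12`

`C/[N:4]=[N+:1](\C)[N-:9]C.C1[CH:3]=[CH:5]1>>C[N:4]1[N:1](C)[N:9](C)[C@H:5]2C[C@@H:3]12`

Taken from left to right as drawn, the one reaction is a 1,3-dipolar cycloaddition of an azimine to an alkene and so is the other.

Both the acetyl member and the methyl member have the same alkene on the left-hand side, a three-membered ring with C3 and C5 joined by a double bond and a methylene group as its third corner, and in both the other partner is an open chain of three nitrogens, N4, N1 and N9, with a methyl group on N4 and another on N1. On the left-hand side of each reaction these are two separate molecules; the chain has a double bond between N4 and N1, a formal plus charge on N1 and a formal minus charge on N9. The right-hand side of each is one neutral molecule: a five-membered ring of N9, N1, N4, C3 and C5, sharing the C3-C5 edge with the three-membered ring. It has two bonds that the left-hand side lacks, N4-C3 and N9-C5. No bond between atoms is gone, but N4-N1 drops to a single bond and C3-C5 drops to a single bond. The one group that changes sits on N9: an acetyl group in the acetyl member, a methyl group in the methyl member. On both sides of each reaction it is bonded to N9, an atom that gains a new bond, through the acetyl group's carbonyl carbon or the methyl carbon.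

Lower means more negative or less positive, and a lower member is named only where the two differ by more than 1.0 kcal/mol; both reaction energies are defined alike: the difference between the separate, relaxed molecules of the two sides, with the left-hand side subtracted; in the solvent model no structure is relaxed again: reactants and products stand as optimised in the gas phase; only the medium changes; the reaction energies stay electronic and at B3LYP-D3(BJ)/def2-SVP. The reaction energies in the gas phase are -69.7 kcal/mol (the acetyl member) and -56.5 kcal/mol (the methyl member), so that the acetyl member lies 13.2 kcal/mol lower. For the reaction energy in a conductor-like polarizable continuum model of toluene the calculation returns -66.9 kcal/mol for the acetyl member and -54.3 kcal/mol for the methyl member; the two differ by 12.6 kcal/mol, with the acetyl member the lower. On paper, the methyl member's reaction forwards and the acetyl member's backwards add up to an exchange, whose energy is the methyl member's reaction energy less the acetyl member's. The step from the gas phase to the conductor-like model of toluene changes the reaction energy of the acetyl member by +2.8 kcal/mol and that of the methyl member by +2.2 kcal/mol; that takes the difference from +13.2 kcal/mol to +12.6 kcal/mol: a change of 0.6 kcal/mol. From 214 reactions of this class 289 pairs were formed and counted: by size, reaction energies shift by 3.3 kcal/mol in the median and differences change by 0.5 kcal/mol; eight in ten differences change by no more than 0.9 kcal/mol; of 224 pairs with a lower member in the gas phase, that member is still the lower in the conductor-like model of toluene in 207, the other one in none, and the call is too close in 17; this pair was itself counted. In the case of one more pair from this class, no correction is applied: the difference in the gas phase is taken over in the conductor-like model of toluene, and eight times out of ten that misses by 0.9 kcal/mol or less; in 207 of the 224 ranked pairs the lower member stays the same; for a single reaction energy the median shift is 3.3 kcal/mol, two times the difference's 0.5 kcal/mol or more; the accuracy of the continuum model is not what these counts test. Carried over unchanged, this pair's difference would be off by 0.6 kcal/mol, within the 0.9 kcal/mol allowed; and the acetyl member keeps the lower reaction energy from the gas phase to the conductor-like model of toluene.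

How often such an estimate holds was counted on some computed cases of the class; for further cases it may hold less often.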